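The difluoromethyl member is `C[C@H:3]1[S:4][CH:8]=[C:9]1C(F)F>>C/[CH:3]=[C:9](\C(F)F)[CH:8]=[S:4]`, and the 4-methoxyphenyl member is `COc1ccc([C:9]2=[CH:8][S:4][C@@H:3]2C)cc1>>COc1ccc(/[C:9]([CH:8]=[S:4])=[CH:3]\C)cc1`. The pair shown is made of two reactions of a single class: each time, from left to right as drawn, a four-electron ring opening of a 2H-thiete.

Both reactions share one core on the left-hand side: a four-membered ring of one sulfur and three carbons, with a methyl group on its saturated carbon. In that ring, S4 is bonded to C3 and to C8, C8 is double-bonded to C9, and C9 is bonded to C3. The right-hand side of each reaction is an open chain, with the methyl group on C3, then C9, then C8, and S4 at the end. The bond changes are the same in both members. S4-C3 breaks. S4-C8 rises to a double bond. C9-C3 rises to a double bond. C8-C9 drops to a single bond. The one group that is changed sits on C9 on both sides, an atom whose bonds change, and C9 is bonded to C3 and C8 on both sides. In the difluoromethyl member, a carbon bearing two fluorines and one hydrogen is bonded to C9. In the 4-methoxyphenyl member, a carbon of a phenyl ring is bonded to C9, and the methoxy group stands on the opposite carbon of that ring.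

A reaction energy is, for both members, the difference between the reactant and the product, each at its lowest located minimum, left-hand side subtracted from right-hand side; lower means more negative or less positive, and a lower member is named only where the two differ by more than 1.0 kcal/mol; the four reaction energies are electronic energies, computed for the gas phase; reactants and products keep the structures optimised at B3LYP-D3(BJ)/def2-SVP, at whichever level their energy is computed. The reaction energies at B3LYP/def2-SVP are -7.6 kcal/mol (the difluoromethyl member) and -3.6 kcal/mol (the 4-methoxyphenyl member); the difluoromethyl member's reaction energy is the lower of the two, by 4.0 kcal/mol. At B3LYP-D3(BJ)/def2-SVP, -7.4 kcal/mol is computed as the reaction energy of the difluoromethyl member, -4.3 kcal/mol as that of the 4-methoxyphenyl member; the difluoromethyl member's reaction energy is the lower of the two, by 3.1 kcal/mol. Subtracting the difluoromethyl member's reaction energy from the 4-methoxyphenyl member's gives the energy of a formal exchange: the 4-methoxyphenyl member's reaction forwards, the difluoromethyl member's backwards. Between B3LYP/def2-SVP and B3LYP-D3(BJ)/def2-SVP the shifts in reaction energy are +0.2 kcal/mol for the difluoromethyl member, -0.7 kcal/mol for the 4-methoxyphenyl member; with its sign, the difference is +4.0 kcal/mol before and +3.1 kcal/mol after the change, 0.9 kcal/mol apart. Within the class (120 counted pairs from 97 reactions), 0.4 kcal/mol is the median size of a difference's change, 0.8 kcal/mol that of a reaction energy's shift; in eight pairs out of ten the change is 0.7 kcal/mol or less; 81 pairs can be ranked at B3LYP/def2-SVP, and at B3LYP-D3(BJ)/def2-SVP the ranking is unchanged in 79, reversed in none and lost, as too close, in 2; this pair was itself counted for the class. Looking ahead to the next pair of this class, take the difference as it stands at B3LYP/def2-SVP and use that value at B3LYP-D3(BJ)/def2-SVP: eight pairs out of ten stay within 0.7 kcal/mol; of the 81 ranked pairs the ranking survives in 79; a difference changes by 0.4 kcal/mol in the median, a reaction energy on its own shifts by 0.8 kcal/mol: at least twice as much; the 0.7 kcal/mol reflects how the differences scatter, not how accurate either level is. Carried over unchanged, this pair's difference would be off by 0.9 kcal/mol, outside the 0.7 kcal/mol allowed; and the difluoromethyl member keeps the lower reaction energy from B3LYP/def2-SVP to B3LYP-D3(BJ)/def2-SVP.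

How often such an estimate holds was counted on some computed cases of the class; for further cases it may hold less often.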